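Question: which bonds change between the labelled atoms in the step `N#CC[N:9]=[N+:8]=[N-:4].CN(C)[CH:3]=[CH2:5]>>CN(C)[C@H:3]1[N:4]=[N:8][N:9](CC#N)[CH2:5]1`, and what barrier does the calculation give for it?

Answer: as drawn, a cyanomethyl group sits on N9 of the azide `N#CCN=[N+]=[N-]`, and a dimethylamino group sits on C3 of the alkene `[CH2:5]=[CH:3]N(C)C`, where one hydrogen stands beside it. C5 is a methylene end that carries two hydrogens. As drawn, from left to right, this step is a 1,3-dipolar cycloaddition of an azide to an alkene.

The azide is a chain of three nitrogens. N9 bears the substituent, N8 in the middle carries the formal positive charge, and N4 at the open end carries the formal negative charge and no substituent. The alkene brings one carbon-carbon double bond, C5-C3, with the amine nitrogen on C3 and hydrogens alone on C5. Each end of the azide chain meets one end of the alkene. N9, the nitrogen with the cyanomethyl group, is joined to the methylene end: N9-C5 forms. N4, the unsubstituted end, is joined to the carbon with the dimethylamino group: N4-C3 forms. N9-N8, drawn double in the azide, drops to a single bond. C5-C3 drops to a single bond. N8-N4 is drawn as a double bond on both sides of the arrow. The cyano group and the dimethylamino group keep all their bonds as drawn.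

The product holds a new ring of five atoms, C3, N4, N8, N9 and C5, and it carries no formal charges. C3 now bears the dimethylamino group and one hydrogen and is drawn as a stereocentre, N9 bears the cyanomethyl group, and C5 is a ring methylene.

Barriers from the separated molecules, in electronic energy, in the gas phase, on geometries optimised at B3LYP-D3(BJ)/def2-SVP.

21.2 kcal/mol at B3LYP/def2-SVP, 13.3 kcal/mol at B3LYP-D3(BJ)/def2-SVP: this step's barrier moves by -7.9 kcal/mol between the two.

Its class, 443 steps computed alike, has a median of -7.8 kcal/mol for that change, with eight of ten from -9.4 kcal/mol to -6.3 kcal/mol: this step lies inside that span.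

A next step of this class computed alike: its barrier at B3LYP/def2-SVP plus the class's median, give or take 1.6 kcal/mol, is what to expect at B3LYP-D3(BJ)/def2-SVP: it held in eight of ten or more of these steps.

For this step the sum is 13.4 kcal/mol and the barrier at B3LYP-D3(BJ)/def2-SVP 13.3 kcal/mol: 0.1 kcal/mol apart, within the allowance.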